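The case is a pair: the 2-pyridyl member, `CC[N:7]=[N+:6]=[N-:9].c1ccc(C[C:4]#[CH:1])nc1>>CC[n:7]1[n:6][n:9][cH:1][c:4]1Cc1ccccn1`, and the (methoxycarbonyl)methyl member, `CC[N:7]=[N+:6]=[N-:9].COC(=O)CC[C:4]#[CH:1]>>CC[n:7]1[n:6][n:9][cH:1][c:4]1CCC(=O)OC`. The pair shown is made of two reactions of a single class: each time, from left to right as drawn, a 1,3-dipolar cycloaddition of an azide to an alkyne.

The single change between the two structures is one group: the 2-pyridyl member carries a 2-pyridyl ring where the (methoxycarbonyl)methyl member carries a (methoxycarbonyl)methyl group. On the left-hand side of each reaction stand two molecules. One is ethyl azide, a chain of three nitrogens, N7, N6 and N9, with the ethyl group on N7. The other is a terminal alkyne, with a hydrogen on C1 and a methylene carbon on C4. On the right-hand side of each reaction stands one molecule, a triazole, whose ring of five atoms is built from N7, N6, N9, C1 and C4. Two bonds are new there, N7-C4 and N9-C1, and they close the ring. The triple bond between C4 and C1 is gone, and those two atoms stay bonded inside the ring. The changed group stands on the methylene carbon attached to C4, on both sides of each reaction. That places it on no atom whose bonds change and next to none, but one atom further off.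

Lower means more negative or less positive, and a lower member is named only where the two differ by more than 1.0 kcal/mol; reactants and products keep their gas-phase structures, and the solvent model is applied to these in a single-point calculation; either member's reaction energy is a difference between the separate, relaxed molecules of the two sides: right-hand side less left-hand side; what is compared throughout is the electronic reaction energy at B3LYP-D3(BJ)/def2-SVP. Taken in the gas phase, the reaction energy is -77.9 kcal/mol in the 2-pyridyl member's case and -77.2 kcal/mol in the (methoxycarbonyl)methyl member's: a difference of 0.7 kcal/mol, too close to call. In a conductor-like polarizable continuum model of acetonitrile the 2-pyridyl member shows a reaction energy of -79.7 kcal/mol, the (methoxycarbonyl)methyl member one of -78.6 kcal/mol, so that the 2-pyridyl member lies 1.1 kcal/mol lower. On paper, the (methoxycarbonyl)methyl member's reaction forwards and the 2-pyridyl member's backwards add up to an exchange, whose energy is the (methoxycarbonyl)methyl member's reaction energy less the 2-pyridyl member's. On going from the gas phase to the conductor-like model of acetonitrile the reaction energy of the 2-pyridyl member shifts by -1.8 kcal/mol, the one of the (methoxycarbonyl)methyl member by -1.4 kcal/mol; the difference reads +0.7 kcal/mol in the gas phase and +1.1 kcal/mol in the conductor-like model of acetonitrile and so changes by 0.4 kcal/mol. From 327 reactions of this class 420 pairs were formed and counted: one reaction energy shifts by 1.2 kcal/mol and a pair's difference by 0.4 kcal/mol (median sizes); in eight pairs out of ten the difference changes by 1.0 kcal/mol at most; a lower member is named in the gas phase in 264 pairs; in the conductor-like model of acetonitrile that member stays lower in 215, gives way in 1, and the call is too close in 48; this pair is one of the pairs counted for the class. On a further pair from this class, take the difference as it stands in the gas phase and use that value in the conductor-like model of acetonitrile: eight pairs out of ten stay within 1.0 kcal/mol; the ranking is kept in 215 of 264 ranked pairs; single reaction energies are shifted at least twice as much, 1.2 kcal/mol against 0.4 kcal/mol in the median; the counts compare one setting with the other and give no verdict on the continuum model. Carried over unchanged, this pair's difference would be off by 0.4 kcal/mol, within the 1.0 kcal/mol allowed; the call is too close in the gas phase; in the conductor-like model of acetonitrile the lower reaction energy belongs to the 2-pyridyl member.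

How often such an estimate holds was counted on some computed cases of the class; for further cases it may hold less often.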